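`CN(C)C(=O)[C:4]1=[CH:9][CH2:7][O:3][S@:6](=O)[CH2:2]1`

Student: How far along its path does the saddle point lie when this ring gives up sulfur dioxide, and how does that stand among steps of its kind?

Tutor: Take the bonds that have to be made and broken, C2-S6 and C7-O3 on the breaking side, in the reaction as drawn: `CN(C)C(=O)[C:4]1=[CH:9][CH2:7][O:3][S@:6](=O)[CH2:2]1>>CN(C)C(=O)[C:4]([CH:9]=[CH2:7])=[CH2:2].O=[S:6]=[O:3]`. The step drawn here, read from left to right, is a retro-hetero-Diels-Alder loss of sulfur dioxide from a sultine to a diene. Read the sultine round its ring, beginning at C4. C4 is double-bonded to C9, C9 carries one hydrogen and is joined to the methylene carbon C7, C7 is joined to O3, O3 to S6, S6 to the methylene carbon C2, and C2 in turn is bonded to C4. That makes a six-membered ring of four carbons, one oxygen and one sulfur. S6 is a stereocentre as drawn and bears a second oxygen, doubly bonded, outside the ring. C4 bears the dimethylamide group through its carbonyl carbon, and C4 stands right next to C2, one of the carbons at the breaking bonds. C2 and C7 carry only hydrogens besides their ring neighbours.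

Now go through the changes. C2-S6 breaks, and C7-O3 breaks. S6 then stands apart from the carbon chain, with O3 and its doubly bonded oxygen, and that fragment leaves as sulfur dioxide. O3-S6 rises to a double bond. In the chain that stays, C2-C4 rises to a double bond, C9-C7 rises to a double bond, and C4-C9 drops to a single bond. So the chain of C2, C4, C9 and C7 ends as a diene with methylene ends at C2 and C7, and the dimethylamide group stays on C4, now an inner carbon of that diene. No bond forms between atoms that start apart: every bond made stronger joins atoms that are already joined. The transition state of this step is exo, and at the saddle point the reacting atoms form a ring of six atoms.

A bond's progress is the share made of its change in Wiberg bond order from end to end of the path; the energies, electronic, in the gas phase, at B3LYP-D3(BJ)/def2-SVP, count from the minimum at the reactant end of the path. The step has a barrier of 23.3 kcal/mol and a reaction energy of +8.7 kcal/mol. At the saddle point C2-S6 measures 2.29 Å (bond order 0.41) and C7-O3 measures 1.99 Å (bond order 0.38). There the two breaking bonds have come 56% of their way on the mean; in its class, 276 steps computed alike, the median is 55% and eight of ten lie between 53% and 57%: this step lies at the upper edge of that span, within a point of its end. Of these steps the half with a reaction energy of +7.3 kcal/mol or under has its saddle points at a median of 54%, the other half at 56%: in this class the bonds have come less far at the saddle points of the less uphill steps; this step is of the more uphill half. Taken class by class, 167 classes computed alike: the classes' saddle points lie at a median of 26% in the third with the most downhill median reaction energies (-107.9 kcal/mol to -35.0 kcal/mol), 39% in the middle third, 51% in the third at the uphill end (-7.8 kcal/mol to +38.4 kcal/mol); this step's class, at +7.3 kcal/mol, belongs to the last third; for related steps textbooks know this direction, the more downhill the earlier the saddle point, as the Hammond postulate. On a next step of this step's class allow for 2 points to either side of the class's median: eight of ten or more of its steps lie within that; less far the less uphill that next step is. The def2-SVP basis is too small for the bonds of oxidised sulfur. With the geometries unchanged, a better level, ωB97M-V/def2-TZVP, gives this step a reaction energy of +4.6 kcal/mol.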